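Question: what barrier and what reaction energy does the step `Fc1cccc([C@@H:8]2[CH:4]=[CH:3][O:6]2)c1>>Fc1cccc(/[CH:8]=[CH:4]/[CH:3]=[O:6])c1` have at each level of theory applied to its structures?

O6-C8 has to break, and no new connection between atoms is made. O6-C3 rises to a double bond, C4-C8 rises to a double bond, and C3-C4 drops to a single bond. The reactant holds a four-membered ring of C8, C4, C3 and O6. C8 carries one hydrogen and the aryl ring, whose fluorine stands meta to the point of attachment. No bond of the aryl ring is among those that change. The product is an open chain, with the aryl ring on C8 at one end and O6 at the other. As drawn, from left to right, this step is a four-electron ring opening of a 2H-oxete.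

The saddle point and the minima on both sides were optimised at B3LYP-D3(BJ)/def2-SVP, and every other level is a single point on those structures. How high does the saddle point lie above the reactant at the level of the optimisation? What reaction energy goes with it? What becomes of both numbers when the basis set is changed and the functional kept, and what when the functional is changed and the basis set kept?

The level is B3LYP-D3(BJ)/def2-SVP in the gas phase and the energies are given in electronic energy, unless something else is named; a barrier is counted from the reactant at its lowest located minimum. For the step as optimised, the calculation gives a 17.1 kcal/mol barrier in electronic energy above the reactant at its lowest located minimum at B3LYP-D3(BJ)/def2-SVP in the gas phase. Beside that barrier stands a -33.8 kcal/mol reaction energy in electronic energy between the separate, relaxed molecules of the two sides at B3LYP-D3(BJ)/def2-SVP in the gas phase.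

With the basis set changed first, the step on the same structures has a 14.8 kcal/mol barrier in electronic energy above the reactant at its lowest located minimum at B3LYP-D3(BJ)/def2-TZVP//B3LYP-D3(BJ)/def2-SVP in the gas phase. The two sides of the reaction are separated by a -35.2 kcal/mol reaction energy in electronic energy between the separate, relaxed molecules of the two sides at B3LYP-D3(BJ)/def2-TZVP//B3LYP-D3(BJ)/def2-SVP in the gas phase. In electronic energy in the gas phase, the change from B3LYP-D3(BJ)/def2-SVP to B3LYP-D3(BJ)/def2-TZVP//B3LYP-D3(BJ)/def2-SVP lowers the barrier, counted from the reactant at its lowest located minimum, by 2.2 kcal/mol.

With the functional changed next, the ring opening comes out with a 22.8 kcal/mol barrier in electronic energy above the reactant at its lowest located minimum at ωB97X-D/def2-SVP//B3LYP-D3(BJ)/def2-SVP in the gas phase. For the two sides, the computed value is a -28.7 kcal/mol reaction energy in electronic energy between the separate, relaxed molecules of the two sides at ωB97X-D/def2-SVP//B3LYP-D3(BJ)/def2-SVP in the gas phase. In electronic energy in the gas phase, the change from B3LYP-D3(BJ)/def2-SVP to ωB97X-D/def2-SVP//B3LYP-D3(BJ)/def2-SVP raises the barrier, counted from the reactant at its lowest located minimum, by 5.7 kcal/mol. Outside that comparison, ωB97M-V/def2-TZVP, which benchmarks usually find more accurate, gives this step a barrier of 21.4 kcal/mol and a reaction energy of -28.2 kcal/mol on the same geometries.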